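`C1CC1C1([S@@H+:6][SiH2-:9])CC1`

Notes for later, reading the drawing. S6 carries H6, Si9 and a ring carbon of a cyclopropane, and that ring carbon also bears a cyclopropyl group. Si9 carries two hydrogens besides its bond to S6. The step as drawn: `C1CC1C1([S@@H+:6][SiH2-:9])CC1>>C1CC1C1([S:6][SiH3:9])CC1`. As drawn, from left to right, this step is a shift of a hydrogen from sulfur to silicon in the Lewis adduct of a silylene with a single thiol molecule, the second half of the insertion into the S-H bond, computed in the gas phase. In the reactant, S6 has a formal plus charge and Si9, its direct neighbour, a formal minus charge. H6 is the atom that moves: the S6-H6 bond breaks, and the Si9-H6 bond forms. The product is a neutral sulfide in which Si9 now bears three hydrogens, S6 bears no hydrogen, and neither atom has a formal charge. Electronic energies in the gas phase, barriers from the reactant at its lowest located minimum; both levels on geometries from B3LYP-D3(BJ)/def2-SVP. 16.1 kcal/mol at B3LYP-D3(BJ)/def2-SVP, 17.4 kcal/mol at B3LYP-D3(BJ)/def2-TZVP: this step's barrier moves by +1.3 kcal/mol between the two. The median move among 141 steps of its class computed alike is +1.1 kcal/mol; between +0.3 kcal/mol and +1.5 kcal/mol fall eight of ten moves: this step lies inside that span. The class's median added to the barrier at B3LYP-D3(BJ)/def2-SVP estimates the barrier at B3LYP-D3(BJ)/def2-TZVP for a next step computed alike, 0.8 kcal/mol being the allowance: among the steps counted the allowance covered eight of ten or more. Before anything is added, this step's two barriers stand 1.3 kcal/mol apart; the sum comes to 17.2 kcal/mol with the median, 0.2 kcal/mol away: within the allowance. This step belongs to the 141 steps counted.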